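Which bonds change in this step, and what should I make of its barrier?

Let us take it slowly and start with what sits at the reacting atoms, as drawn: `CC(C)(C)Oc1cccc[c:7]1[C:5](=O)[N:9]=[N+:4]=[N-:2]>>CC(C)(C)Oc1cccc[c:7]1[N:9]=[C:5]=O.[N:4]#[N:2]`. As drawn, from left to right, this step is a Curtius rearrangement.

The reactant, `CC(C)(C)Oc1cccc[c:7]1[C:5](=O)[N:9]=[N+:4]=[N-:2]`, is an acyl azide built on a benzene ring. Two groups sit on neighbouring ring carbons. C7 carries the carbonyl carbon C5, and the ring carbon next to C7 carries a tert-butoxy group through its oxygen. C5 has three neighbours: C7, its carbonyl oxygen and N9. The azide is a chain of three nitrogens, N9, N4 and N2, drawn with two double bonds, with a formal positive charge on N4 and a formal negative charge on N2. The molecule as a whole is neutral.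

Now read across the arrow and keep your eye on the labels. One molecule goes in and two come out. One bond forms and two break. The C7-C5 bond breaks, and the C7-N9 bond forms, giving the ring carbon a nitrogen where it held a carbon. The N9-N4 bond breaks as well. N4 and N2 leave as dinitrogen, `[N:4]#[N:2]`, and the N4-N2 bond rises to a triple bond. The C5-N9 bond rises to a double bond.

What is new in the organic product, `CC(C)(C)Oc1cccc[c:7]1[N:9]=[C:5]=O`, is the isocyanate group on the ring: N9 now bears C7 and C5, and C5 bears double bonds to N9 and to its oxygen. Both products are neutral, with formal charges on neither.

Counted from the reactant at its lowest located minimum: electronic energies, gas phase, geometries from B3LYP-D3(BJ)/def2-SVP throughout. From M06-2X/def2-TZVP to ωB97M-V/def2-TZVP this step's barrier goes from 31.4 kcal/mol to 26.8 kcal/mol: by -4.6 kcal/mol. Among the 211 steps of its class computed alike the median move is -3.8 kcal/mol; between -4.3 kcal/mol and -3.4 kcal/mol lie eight of ten: this step lies under the lower end of that span. A next step of this class computed alike: its barrier at M06-2X/def2-TZVP plus the class's median, give or take 0.5 kcal/mol, is what to expect at ωB97M-V/def2-TZVP: it held in eight of ten or more of these steps. This step's own sum, 27.6 kcal/mol, misses its barrier at ωB97M-V/def2-TZVP by 0.8 kcal/mol: more than the allowance; taken as it is, the barrier at M06-2X/def2-TZVP misses that at ωB97M-V/def2-TZVP by 4.6 kcal/mol; this step is itself among the 211 steps counted.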